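Start at the reactant end of the path, before any bond has started to change, where everything is still one neutral molecule. The reaction as drawn is `COC(=O)Oc1ccc(-[c:5]2[n:8][s:7][c:1](=O)[o:6]2)s1>>COC(=O)Oc1ccc([C:5]#[N+:8][S-:7])s1.O=[C:1]=[O:6]`. The step drawn here, read from left to right, is a loss of carbon dioxide from a 1,3,4-oxathiazol-2-one to a nitrile sulfide.

Read the reactant from the left. A methyl carbonate group is joined through its single-bonded inner oxygen to a thiophene ring. The thiophene carries that oxygen on one of the two carbons next to its sulfur, and on the other such carbon it carries a second ring, the one where the bonds change. That second ring has five atoms. Going round it, they are C5, N8, S7, C1 and O6, and then C5 again. C5 is the ring carbon that holds the thiophene, and its neighbours in the ring are N8 and O6. C1 is a carbonyl carbon, bonded to S7 and O6 in the ring, and it bears one oxygen outside the ring, an atom with no label. N8, S7 and O6 bear no substituent.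

Two bonds of that ring break: C5-O6 breaks and S7-C1 breaks. No new bond forms between atoms that were apart, and the ring comes open at two places and falls into two fragments. One fragment is C1 with O6 and the unlabelled oxygen, which is carbon dioxide, `O=[C:1]=[O:6]`, and there C1-O6 is drawn as a double bond. The other fragment keeps the thiophene and the carbonate group, both drawn the same on the two sides of the reaction: `COC(=O)Oc1ccc([C:5]#[N+:8][S-:7])s1`. In it C5 has two neighbours, the thiophene carbon and N8, and C5-N8 is drawn as a triple bond. N8 has a formal positive charge, and S7, now the end atom of the chain, has a formal negative charge.

The question for the path is how far the two breaking bonds have come at its saddle point, and where that places this step among its like.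

Counted from the minimum at the reactant end of the path, the energies are electronic, at B3LYP-D3(BJ)/def2-SVP in the gas phase; how far a bond has come is measured by the share made of its change in Wiberg bond order from end to end of the path. 33.5 kcal/mol up to the saddle point, +7.8 kcal/mol from end to end of the path. The saddle point in numbers: C5-O6 2.05 Å (bond order 0.27) and S7-C1 2.17 Å (bond order 0.54). There the two breaking bonds have come 61% of their way on the mean; in its class, 210 steps computed alike, the median is 62% and eight of ten lie between 61% and 63%: this step lies at the lower edge of that span, within a point of its end. Of these steps the half with a reaction energy of +8.4 kcal/mol or under has its saddle points at a median of 62%, the other half at 62%: within a point of each other: in this class the two halves do not part; this step is of the less uphill half. Three classes, computed alike and ordered by their median reaction energies, each with that median and, behind it, the median of how far the bonds have come at its saddle points: 231 steps of the kind a diimide reduction of an alkene: -71.4 kcal/mol, 21%; 64 steps of the kind a 1,3-shift of boron from carbon to oxygen in an alpha-boryl ketone: -14.2 kcal/mol, 52%; this step's own class, 210 steps: +8.4 kcal/mol, 62%. Over the steps of this step's class the bond in C5-O6's place is the further along at the saddle point in 100 of every 100, the one in S7-C1's place in 0; in 0 the two are level or no call can be made; in this step C5-O6 is the further along. Within one point of the median of this step's class: there lie eight of ten or more of its steps, and so much a next step of the class has to allow for. With the geometries unchanged, a better level, ωB97M-V/def2-TZVP, gives this step a barrier of 41.2 kcal/mol and a reaction energy of +17.7 kcal/mol. At ωB97M-V/def2-TZVP the median reaction energy for this step's class would be about +17 kcal/mol in place of +8.4 kcal/mol.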